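The ring in which the bonds change has five reacting atoms at the saddle point of this step: `c1ccc([N-:2][N+:6]#[CH:1])cc1.COCC[C:5]#[CH:8]>>COCC[c:5]1[n:2](-c2ccccc2)[n:6][cH:1][cH:8]1`. As drawn, from left to right, this step is a 1,3-dipolar cycloaddition of a nitrile imine to an alkyne.

What can be read from the drawing alone? In `[CH:1]#[N+:6][N-:2]c1ccccc1`, N2 carries the phenyl ring and a formal negative charge, and its neighbour N6 carries a formal positive charge and a triple bond to C1. In `[CH:8]#[C:5]CCOC`, C5 and C8 are the two ends of the triple bond; C5 bears the methoxyethyl chain and C8 bears a hydrogen. Two bonds form: C1-C8 and N2-C5. In `COCC[c:5]1[cH:8][cH:1][n:6][n:2]1-c1ccccc1` the chain stands on C5, which is now bonded to N2, the nitrogen with the phenyl ring.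

A barrier is a barrier at some level, so which level found these structures? The saddle point and the minima on both sides were optimised at B3LYP-D3(BJ)/def2-SVP. Every other level here is a single point on those structures. Three questions stay open. How high is the barrier at each level? How large is the reaction energy at each? How far apart do the barriers stand?

Energies are given in electronic energy at B3LYP-D3(BJ)/def2-SVP in the gas phase and a barrier is counted from the separated molecules, unless something else is named. The climb to the saddle point comes out as a 4.3 kcal/mol barrier above the separated molecules, in electronic energy at B3LYP-D3(BJ)/def2-SVP in the gas phase. On the same structures, the saddle point also carries a 13.8 kcal/mol barrier above the separated molecules, in electronic energy at B3LYP/def2-SVP//B3LYP-D3(BJ)/def2-SVP in the gas phase. A further single point brings a 9.1 kcal/mol barrier above the separated molecules, in electronic energy at ωB97X-D/def2-TZVP//B3LYP-D3(BJ)/def2-SVP in the gas phase.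

Now the other end of the path, the product. The calculation places the step at a reaction energy that comes to -108.7 kcal/mol between the separate, relaxed molecules of the two sides, in electronic energy at B3LYP-D3(BJ)/def2-SVP in the gas phase. The first single point yields a reaction energy that comes to -100.3 kcal/mol between the separate, relaxed molecules of the two sides, in electronic energy at B3LYP/def2-SVP//B3LYP-D3(BJ)/def2-SVP in the gas phase. The second yields a reaction energy that comes to -109.0 kcal/mol between the separate, relaxed molecules of the two sides, in electronic energy at ωB97X-D/def2-TZVP//B3LYP-D3(BJ)/def2-SVP in the gas phase.

How large are the gaps between the barriers? At B3LYP-D3(BJ)/def2-SVP, in electronic energy, the D3(BJ) dispersion term lowers the barrier, counted from the separated molecules, by 9.5 kcal/mol. For the remaining level, from B3LYP-D3(BJ)/def2-SVP to ωB97X-D/def2-TZVP//B3LYP-D3(BJ)/def2-SVP the barrier, counted from the separated molecules, rises by 4.8 kcal/mol; both barriers are in electronic energy in the gas phase.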